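The bonds to be made and broken can be named by their labels from the reaction as drawn: `C[C:7]#[N+:5][C-:1](c1ccccc1)[CH:3]=[CH2:2]>>C[C:7]1=[N:5][C:1](c2ccccc2)=[CH:3][CH2:2]1`. As drawn, from left to right, this step is a 1,5-electrocyclisation of a C-vinyl nitrile ylide. C7-C2 is the one new bond, and no bond breaks outright. Three other bonds change their drawn order. C7-N5 drops from a triple bond to a double bond. C3-C2 drops to a single bond. C1-C3 rises to a double bond. The reactant is one open-chain molecule, and its five reacting atoms run in the order C2, C3, C1, N5, C7. C2 is a terminal methylene carbon with two hydrogens, double-bonded to C3, which bears one hydrogen. C1 carries the formal negative charge and a phenyl group, and it has no hydrogen. N5 carries the formal positive charge and stands between C1 and C7, with a single bond to C1 drawn on both sides of the arrow. C7 bears a methyl group and has no hydrogen. The two ends of the chain, C2 and C7, are the atoms that the new bond links. The phenyl and methyl groups keep their places on C1 and C7, and no hydrogen changes its atom, so reactant and product are isomers. The product is a neutral five-membered ring of four carbons and one nitrogen, closed by C7-C2, and both formal charges are gone. Its ring now holds a methylene carbon, C2, and two double bonds, one between carbon and nitrogen and one between two carbons. Counted from the reactant at its lowest located minimum; in this class one molecule passes through the saddle point; all at B3LYP-D3(BJ)/def2-SVP, geometries and harmonic frequencies too, as an ideal gas at 298.15 K and 1 atm. The Gibbs free energy of activation is the electronic barrier plus the changes in zero-point energy and thermal enthalpy, plus the entropy term, which is minus the temperature times the change in entropy. A correction of +0.7 kcal/mol leads from 11.4 kcal/mol in electronic energy to 12.1 kcal/mol in free energy. One molecule keeps its translation and nearly all its rotation: the entropy term alone comes to +1.8 kcal/mol. Over 66 counted reactions of the class: a median of +0.7 kcal/mol, -0.2 kcal/mol to +1.0 kcal/mol for four in five; here it lies inside that range. Adding 0.7 kcal/mol to the electronic barrier of each of these reactions gave the one in free energy to within 0.9 kcal/mol in at least four cases in five: the margin to keep. Here: 12.1 kcal/mol by the sum, 12.1 kcal/mol by the calculation: 0.0 kcal/mol apart, inside the margin.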